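A: Take the drawing first: `C[c:7]1[n:1][n:11][c:9](-c2ccc(C(=O)Nc3nccnc3C(=O)NN)cc2)[n:8][n:4]1.CO[CH:6]=[CH2:10]>>CO[C@@H:6]1[C@:7]2(C)[N:1]=[N:11][C@@:9](c3ccc(C(=O)Nc4nccnc4C(=O)NN)cc3)([N:8]=[N:4]2)[CH2:10]1`. The methyl-bearing ring of the substrate has six atoms, four of them nitrogen. Going round that ring one meets C7, N1, N11, C9, N8 and N4.

B: What sits on the two ring carbons that stand opposite each other?

A: C7 carries the methyl group, and C9 carries an aryl group with an amide at its opposite position. In the methyl vinyl ether, C6 carries the methoxy group and C10 is the methylene end.

B: And the right-hand side of the drawing?

A: In the product C9 is bonded to C10 and C7 is bonded to C6. C7 and C9 are joined there by three bridges: N1-N11, N8-N4 and C10-C6. N1-N11 and N8-N4 are drawn as double bonds, and C10-C6 is drawn as a single bond.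

B: What kind of step is that?

A: The reaction is a cycloaddition of an alkene to a tetrazine, as far as the bicycle that still holds nitrogen.

B: What would somebody reason from the structures?

A: The forecaster saw the drawings, the changing bonds, the method and what was asked, but no number. It reasoned that the methoxy group would push electron density onto C10 and make that carbon the nucleophilic end. The forecaster judged that C9 would be the more electrophilic ring carbon because of the aryl group with its amide. It expected the methyl group on C7 to donate electrons.

B: Which contact should run ahead, then?

A: The forecaster concluded that C9-C10 should form ahead of C7-C6. It reasoned that oxygen would stabilise positive charge developing on C6 and permit this lag. It pictured a clearly asynchronous but concerted transition state.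

B: And how high should the step be?

A: The forecaster thought that a low-lying acceptor orbital on the substrate and a good donor in the methyl vinyl ether would make the reaction fairly easy. It argued that the ring would have to pucker into a boat. It assumed that stabilising contacts between the partners would be partly lost at the transition state. The forecaster judged that these costs would offset part of that ease.

B: Now the calculation. What stands behind its numbers?

A: The neural network potential OrbMol v2 supplied both energies and geometries. The potential imitates ωB97M-V/def2-TZVPD. Energies and geometries both include a correction from a small network taught on similar steps at the potential's target DFT level. Now to the energies: gas-phase electronic energy is meant, counted from the partners' complex.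

B: How high is the step?

A: The computation finds a barrier of 22.8 kcal/mol. The blind guess of 15.0 kcal/mol for the barrier ended up 7.8 kcal/mol too low. The start is one located arrangement of the partners, in one conformer, which need not be the lowest.

B: And the product side?

A: That side comes with an energy of reaction of -10.0 kcal/mol, from one end of the path to the other.

B: Then the structure of the saddle point. What do bond orders and charges mean here?

A: GFN2-xTB supplied charges and Wiberg bond orders. Between the partners, the substrate has taken up electron density at the saddle point, and the methyl vinyl ether has given up electron density at the saddle point.

B: What do the ring bonds look like there?

A: Around C7 the saddle point shows a C7-N1 bond order of 1.24 at the saddle and a C7-N4 bond order of 1.24. Around C9 it shows an N11-C9 bond order of 1.19 and a C9-N8 bond order of 1.17. The nitrogen pairs show an N1-N11 bond order of 1.54 and an N8-N4 bond order of 1.56.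

B: And the partner's carbons, with the new contacts?

A: The alkene carbons have a C10-C6 bond order of 1.43. The new contacts have a C9-C10 bond order of 0.41 and a C7-C6 bond order of 0.27.

B: Which leaves the distances. Where does the contact at the methylene end stand?

A: The optimised saddle point shows C9-C10 measuring 2.00 Å in the transition structure, against C9-C10 measuring 1.55 Å at the path's end. The blind forecast of 2.05 Å for C9-C10 at the saddle came out 0.05 Å too long.

B: And the contact at the methoxy-bearing carbon?

A: Here the saddle point has C7-C6 measuring 2.19 Å in the transition state, against C7-C6 measuring 1.56 Å at the path's end. The blind guess of 2.45 Å for C7-C6 in the transition state proved 0.26 Å too long.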